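`C[C:2](N(O)C[CH:4](C)[NH2:6])=[O:5]`

Let us put the bonds on the board. Two bonds have to be made, C2-H4 and O5-H6, and two have to be broken, C4-H4 and N6-H6. The starting molecule is `C[C:2](N(O)C[CH:4](C)[NH2:6])=[O:5]`. C2 is the carbonyl carbon of the acetyl group and O5 is its oxygen. C4 is the carbon that carries a methyl group, the hydrogen H4 and the amino nitrogen N6, and H6 sits on that nitrogen. Between C2 and C4 lie the hydroxylated nitrogen and one methylene group.

We follow the two hydrogens. H4 leaves C4 and arrives at C2. H6 leaves N6 and arrives at O5. In the drawn structures C4-N6 rises to a double bond, and C2-O5 drops to a single bond. What we end with is `[H]/[N:6]=[C:4](\C)CN(O)[CH:2](C)[OH:5]`: an imine at one end of the chain and a carbon with a hydroxyl group at the other. At the saddle point the reacting atoms form a ring of six atoms, which we can trace as C2, H4, C4, N6, H6, O5 and back to C2.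

Now the matter that brings us to the board. The saddle point and the minima on both sides of it were optimised at B3LYP-D3(BJ)/def2-SVP in the gas phase; each of the other levels is a single point on those structures. How high is the barrier at each level? By how much does the number differ from one level to another?

A word on conventions: energies are given in electronic energy at B3LYP-D3(BJ)/def2-SVP in the gas phase, unless something else is named, and a barrier is counted from the minimum at the reactant end of the path.

For the height of this double hydrogen transfer, the barrier in electronic energy above the minimum at the reactant end of the path in the gas phase, always with the saddle point and the minima on both sides as optimised at B3LYP-D3(BJ)/def2-SVP, comes to 55.7 kcal/mol at B3LYP-D3(BJ)/def2-SVP, 57.9 kcal/mol at B3LYP/def2-SVP and 58.3 kcal/mol at ωB97M-V/def2-TZVP.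

We take the reaction energies in that order of levels too. The geometry's own level yields a reaction energy in electronic energy between the minima at the two ends of the path at B3LYP-D3(BJ)/def2-SVP in the gas phase that comes to 18.5 kcal/mol. With the dispersion term left out we have a reaction energy in electronic energy between the minima at the two ends of the path at B3LYP/def2-SVP//B3LYP-D3(BJ)/def2-SVP in the gas phase that comes to 19.7 kcal/mol. The third level returns a reaction energy in electronic energy between the minima at the two ends of the path at ωB97M-V/def2-TZVP//B3LYP-D3(BJ)/def2-SVP in the gas phase that comes to 17.9 kcal/mol.

That leaves the shifts in the barrier. As for the dispersion term, at B3LYP-D3(BJ)/def2-SVP, in electronic energy, the D3(BJ) dispersion term lowers the barrier, counted from the minimum at the reactant end of the path, by 2.2 kcal/mol. Then the other level: set against B3LYP-D3(BJ)/def2-SVP, ωB97M-V/def2-TZVP//B3LYP-D3(BJ)/def2-SVP raises the barrier, counted from the minimum at the reactant end of the path, by 2.6 kcal/mol, both in electronic energy in the gas phase.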